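`CO[B:4](OC)[CH2:3][C:5]#[CH:8].CC[CH:1]=[O:2]`

Two methoxy groups sit on boron B4, a methylene carbon C3 links B4 to the alkyne carbon C5, and an ethyl group and a hydrogen sit on the carbonyl carbon C1: `CO[B:4](OC)[CH2:3][C:5]#[CH:8].CC[CH:1]=[O:2]>>CC[C@@H:1]([CH:8]=[C:5]=[CH2:3])[O:2][B:4](OC)OC`.

The step drawn here, read from left to right, is a propargylboration of an aldehyde, in which the far end of the triple bond takes the carbonyl carbon over a ring of six.

The boron reagent on the left is the dimethyl ester of propargylboronic acid, with B4 bonded to C3 and to two oxygens, and with one hydrogen on the terminal alkyne carbon C8. Its partner is propanal, with O2 double-bonded to C1. On the right stands one molecule, a borate ester in which B4 carries three oxygens: O2 and those of the two methoxy groups. Two bonds are new on the product side: C8-C1 forms between the alkyne end and the carbonyl carbon, and B4-O2 forms between boron and the carbonyl oxygen. One bond is gone: C3-B4 breaks, as B4 passes from C3 to O2. O2-C1 drops to a single bond. C5-C3 rises to a double bond, and C8-C5 is triple on the left and double on the right. C8, C5 and C3 make up an allene, with a methylene end at C3 and one hydrogen on C8. C1 carries four different groups on the right, hydrogen, ethyl, O2 and C8, and is drawn as one configuration.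

A reaction energy is the difference between the separate, relaxed molecules of the two sides; one set of geometries, optimised at B3LYP-D3(BJ)/def2-SVP, serves both levels; the energies are electronic, in the gas phase.

The reaction energy of this step is -41.3 kcal/mol at B3LYP/def2-SVP, -47.1 kcal/mol at B3LYP-D3(BJ)/def2-SVP; that is a shift of -5.8 kcal/mol.

Among the 34 steps counted for this class, the shift has a median of -5.1 kcal/mol, eight of ten from -6.5 kcal/mol to -4.4 kcal/mol; this step is among those counted and lies inside that span.

Given a further step of the class, take 5.1 kcal/mol off the value at B3LYP/def2-SVP, and the result estimates its reaction energy at B3LYP-D3(BJ)/def2-SVP; the margin is 1.4 kcal/mol, that span's farthest reach from its median; such a margin covers the move from one level to the other and says nothing of the error left at the second.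

This step by the rule: -41.3 kcal/mol less 5.1 kcal/mol comes to -46.4 kcal/mol; the value computed at B3LYP-D3(BJ)/def2-SVP is -47.1 kcal/mol, 0.7 kcal/mol away, inside the margin.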